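Which bonds change in `N#Cc1c(N)nc(Sc2cccc(Cl)c2)c(C#N)c1-[c:8]1occ[cH:6]1.[CH3:9]>>N#Cc1c(N)nc(Sc2cccc(Cl)c2)c(C#N)c1[C:8]1OC=C[C@@H:6]1[CH3:9]`? One bond forms, C6-C9, and no bond breaks; the ring bond C8-C6 falls to a single bond. In kind, the step is an addition of a small carbon radical to a carbon of a five-membered aromatic ring.

What sits on the reacting atoms? C6 carries one hydrogen and is bonded to C8 in the five-membered ring. C8 is bonded to the ring oxygen and to a carbon of the six-membered nitrogen ring, and that carbon has a cyano-bearing carbon on each side. The same ring holds an amino group and a sulfur that links it to a chlorinated benzene ring. The methyl radical brings one carbon, C9. In the product, C6 holds a hydrogen, the methyl group and two ring neighbours, while C8 is drawn with three bonds, as the radical centre.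

A sceptic needs three answers. How long is C6-C9 at the saddle? How much has the ring bond changed there? What does the step cost in energy?

A reference comes first: the drawn ring has C8-C6 of length 1.36 Å at the path's start. The two bonds in question then stand as C6-C9 measuring 2.29 Å at the saddle point, with C8-C6 at 1.39 Å in the transition structure. For comparison come C6-C9 measuring 1.54 Å at the end of the path and C8-C6 measuring 1.50 Å at the path's end.

What does an energy here rest on? Barriers start from the separated molecules, in gas-phase electronic energy. The source of geometries and energies is a neural network potential, OrbMol v2.

How high is the step, then? The computation yields a barrier of 6.2 kcal/mol. And where does it finish? The step closes with a reaction energy that comes to -27.6 kcal/mol between the separated, relaxed molecules of both sides. The path started from a single initial conformer. The potential was built to copy ωB97M-V with def2-TZVPD. A correction fitted to DFT on steps of this kind raised the energy of the separated reactants by four tenths of a kcal/mol.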